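`C[C:8]#[N+:5][C-:3](Oc1ccccc1)[CH:2]=[CH2:4]`

A phenoxy group and a vinyl group sit on C3, which carries the formal negative charge, and a methyl group sits on C8, at the other end of the chain through N5, which carries the formal positive charge. The reaction as drawn is `C[C:8]#[N+:5][C-:3](Oc1ccccc1)[CH:2]=[CH2:4]>>C[C:8]1=[N:5][C:3](Oc2ccccc2)=[CH:2][CH2:4]1`. The step drawn here, read from left to right, is a 1,5-electrocyclisation of a C-vinyl nitrile ylide. The reactant is an open chain of five heavy atoms that runs C4, C2, C3, N5, C8, with no ring apart from the phenyl ring of the phenoxy group. The phenoxy oxygen is bonded to C3 by a single bond and stands outside the chain of reacting atoms. C4 is a terminal methylene carbon, double-bonded to C2, which bears one hydrogen. C3 has three neighbours: C2, N5 and the phenoxy oxygen. N5 has two neighbours, C3 and C8, and a triple bond joins N5 to C8, whose other neighbour is the methyl carbon. The formal charges stand on the adjacent atoms C3 and N5 and cancel, and the reactant is neutral overall. The two ends of the chain are C4 and C8, and the step joins them: C8-C4 forms, the one new bond of the step. C3-C2 rises to a double bond, and C2-C4 drops to a single bond. No bond breaks. The product `C[C:8]1=[N:5][C:3](Oc2ccccc2)=[CH:2][CH2:4]1` is a five-membered ring without formal charges, in which C8 bears the methyl group and a double bond to N5, C3 bears the phenoxy group and a double bond to C2, and C4 is a ring methylene carbon between C2 and C8. Electronic energies in the gas phase, barriers from the reactant at its lowest located minimum; both levels on geometries from B3LYP-D3(BJ)/def2-SVP. This step's barrier is 11.7 kcal/mol at M06-2X/def2-TZVP and 9.1 kcal/mol at ωB97M-V/def2-TZVP: it moves by -2.6 kcal/mol. The 66 steps of its class computed alike show -2.8 kcal/mol in the median for that change, eight of ten between -3.2 kcal/mol and -2.6 kcal/mol: this step lies at the upper edge of that span. What to allow for on a next step of this class computed alike: 0.4 kcal/mol around the barrier at M06-2X/def2-TZVP with the class's median added, as in eight of ten or more of these steps. For this step the sum is 8.9 kcal/mol and the barrier at ωB97M-V/def2-TZVP 9.1 kcal/mol: 0.2 kcal/mol apart, within the allowance; without the median added the miss is 2.6 kcal/mol; this step is itself among the 66 steps counted.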